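Look at what sits on the reacting atoms in this drawing: `CC(=O)[N-:8]/[N+:6](C)=[N:5]/C.C=CC[CH:2]=[CH2:4]>>C=CC[C@@H:2]1[N:5](C)[N:6](C)[N:8](C(C)=O)[CH2:4]1`. As drawn, from left to right, this step is a 1,3-dipolar cycloaddition of an azimine to an alkene. What do you find on the three nitrogens of the azimine? N8 carries an acetyl group and the formal negative charge, N6 in the middle carries a methyl group and the formal positive charge, and N5 carries a methyl group and a double bond to N6. And the partner? It is penta-1,4-diene, and the double bond that reacts is C2-C4: C4 is a methylene end, while C2 bears one hydrogen and the allyl group. What stands on the right? One neutral molecule, with no formal charges left. Which bonds are new there? You draw two: N5-C2 forms, and N8-C4 forms. What is gone? N5-N6 drops to a single bond, and C2-C4 drops to a single bond. The atoms N5, N6, N8, C4 and C2 now make up a five-membered ring, with the three nitrogens joined in a row. C2 has become a stereocentre, drawn with one configuration.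

The geometries come from B3LYP-D3(BJ)/def2-SVP and stay the same at both levels; reaction energies are differences between the separate, relaxed molecules of the two sides; the energies are electronic, in the gas phase. The reaction energy of this step is -35.4 kcal/mol at B3LYP/def2-SVP, -44.8 kcal/mol at B3LYP-D3(BJ)/def2-SVP; that is a shift of -9.4 kcal/mol. Within the class, over 232 counted steps, shifts run from -10.9 kcal/mol to -7.8 kcal/mol in eight cases of ten, with a median of -9.4 kcal/mol; among those counted, this step lies inside that span. For a further step in this class, take 9.4 kcal/mol off its reaction energy at B3LYP/def2-SVP to estimate the one at B3LYP-D3(BJ)/def2-SVP; the margin is 1.6 kcal/mol, that span's farthest reach from its median; it is the shift's spread that the margin measures: how near either level comes to the true value is another matter. Worked on this step, -35.4 kcal/mol less 9.4 kcal/mol makes -44.8 kcal/mol: the value at B3LYP-D3(BJ)/def2-SVP, to the tenth.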